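`CS[C:5](=[S:9])[O:7][C@H:4](C#N)[CH3:6]`

The bonds to be made and broken, H6-S9, H6-C6 and C4-O7, can all be read off this drawing: `CS[C:5](=[S:9])[O:7][C@H:4](C#N)[CH3:6]>>CS[C:5]([SH:9])=[O:7].N#C[CH:4]=[CH2:6]`. The step drawn here, read from left to right, is a Chugaev elimination. The reactant `CS[C:5](=[S:9])[O:7][C@H:4](C#N)[CH3:6]` has one carbon, C5, carrying three groups: the thione sulfur S9, a methylthio group and O7. O7 links C5 to C4, a stereocentre that bears a hydrogen, a cyano group and the methyl carbon C6. H6 is one of the three hydrogens on C6. At the saddle point the reacting atoms form a ring of six atoms. C4-O7 breaks, and the molecule comes apart in two. H6-C6 breaks and H6-S9 forms. O7-C5 rises to a double bond and C5-S9 drops to a single bond, giving `CS[C:5](=[O:7])[SH:9]`, where S9 now bears the former H6. C6-C4 rises to a double bond, giving acrylonitrile `C=CC#N`. Gas phase, electronic energies, barriers from the reactant at its lowest located minimum; the geometries come from B3LYP-D3(BJ)/def2-SVP. This step's barrier is 35.1 kcal/mol at B3LYP-D3(BJ)/def2-SVP and 34.2 kcal/mol at B3LYP-D3(BJ)/def2-TZVP: it moves by -0.9 kcal/mol. The 105 steps of its class computed alike show -1.6 kcal/mol in the median for that change, eight of ten between -2.3 kcal/mol and -1.0 kcal/mol: this step lies over the upper end of that span. The rule to carry over to a next step of this class computed alike: barrier at B3LYP-D3(BJ)/def2-SVP plus the class's median gives the barrier at B3LYP-D3(BJ)/def2-TZVP, within 0.7 kcal/mol for eight of ten or more of the steps counted. With nothing added this step's barriers at B3LYP-D3(BJ)/def2-SVP and at B3LYP-D3(BJ)/def2-TZVP lie 0.9 kcal/mol apart; once the median is added the distance is 0.7 kcal/mol (the sum: 33.5 kcal/mol): within the allowance; the allowance is the greater distance from the median to an end of the span, so a step past the end nearer the median may still lie within it. The 105 steps counted include this step. B3LYP-D3(BJ)/def2-TZVP puts this step's barrier too low: on the same geometries ωB97M-V/def2-TZVP gives 44.0 kcal/mol.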